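The forecaster pictured a cyclic group transfer in which an alkyl carbon and a hydrogen would change partners within one ring. The structures themselves give the frame. The reactant is `CC(C)C(C)(O)CCN=O`, with labels `C[CH:4](C)[C:5](C)(CC[N:8]=[O:7])[OH:9]`; the product is `CC(=O)CCN(O)C(C)C`, with labels `C[CH:4](C)[N:8](CC[C:5](C)=[O:9])[OH:7]`. In the reactant the isopropyl carbon C4 is bonded to the carbinol carbon C5, which bears the hydroxyl group made of O9 and H9, and a chain of two methylene groups ties C5 to the nitroso nitrogen N8. In the product C4 sits on N8, the former H9 sits on O7, and C5 is the carbon of a ketone. Between the two pictures C4-N8 forms, O7-H9 forms, C4-C5 breaks and O9-H9 breaks. The bond C5-O9 rises to a double bond, and N8-O7 drops to a single bond. The six reacting atoms C4, C5, O9, H9, O7 and N8 make up the ring of the transition state.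

The forecaster reasoned that a migrating alkyl carbon would be harder to hand over than a hydrogen, because its orbitals are directional and it carries two methyl groups. It reasoned that three things should reduce the cost: an electrophilic nitroso nitrogen, a secondary carbon able to carry partial positive character, and an acidic hydroxyl hydrogen. The forecaster thought that the hydrogen transfer would run ahead of the heavy atoms, and it expected O9-H9 to be stretched at the saddle point. The forecaster judged that the product should be the more stable side, and it expected this to pull the heavy-atom geometry toward the reactant. A long contact between C4 and N8 was expected beside a partly broken bond between C4 and C5. On balance the forecaster concluded that the transition state would be central. For the height, the forecaster assumed a value that it thought typical for an alkyl shift of this kind.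

The geometry comes next. At the saddle point the calculation gives 2.23 Å for C4-N8 and 1.37 Å for O7-H9 and 2.37 Å for C4-C5 and 1.08 Å for O9-H9 at the transition state. How these distances translate into bonding needs a definition: charges are IAO charges and bond orders are Wiberg bond orders in the IAO basis, at B3LYP-D3(BJ)/def2-SVP on the data set's geometries. For the two bonds at the migrating carbon the calculation gives a C4-N8 bond order of 0.38 at the transition state and a C4-C5 bond order of 0.34. For the two bonds at the hydrogen it gives an O7-H9 bond order of 0.30 and an O9-H9 bond order of 0.57. The two bonds that change their multiplicity show a C5-O9 bond order of 1.31 and an N8-O7 bond order of 1.43. Expressed as shares of each bond's change: C4-C5 has made 64% of its change in bond order, and C4-N8 has made 38% of its change in bond order. On the hydrogen's two bonds: O9-H9 and O7-H9 are about equally far along at the transition state. On the carbon-carbon bond against the hydroxyl bond: C4-C5 is further along than O9-H9 at the transition state. The forecaster's guess that the hydrogen transfer would run ahead of the heavy atoms therefore does not hold. Over the whole ring, on average the four forming and breaking bonds stand at 42% of their change in bond order at the transition state. The charges at the migrating carbon and at its two partners are C4 with a charge of -0.12 e, C5 with a charge of 0.31 e and N8 with a charge of -0.03 e.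

The energies need their convention: what follows is electronic energy at B3LYP-D3/TZVP in the gas phase wherever nothing else is named, with each barrier counted from the reactant as the data set optimised it on its own. The RGD1 data set gives the energies, at B3LYP-D3/TZVP; ours, on the set's geometries, are the bond orders and charges, at B3LYP-D3(BJ)/def2-SVP; the set assigned the saddle point to this reaction with a trained classifier, and it reports no path followed from it at a DFT level. For the forward step the calculation gives a 60.9 kcal/mol barrier in electronic energy at B3LYP-D3/TZVP in the gas phase (above the reactant as the data set optimised it on its own). Between the two sides it gives a -18.2 kcal/mol reaction energy in electronic energy at B3LYP-D3/TZVP in the gas phase (between the molecules of the two sides, each as the data set optimised it on its own). For the way back it gives a 79.0 kcal/mol reverse barrier in electronic energy at B3LYP-D3/TZVP in the gas phase (above the product as the data set optimised it on its own).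

The verdicts come item by item. On the new bond at nitrogen: the blind forecast of 2.15 Å for C4-N8 at the transition state was 0.08 Å too short, which counts as a hit. On the hydroxyl bond: the forecast of 1.12 Å for O9-H9 was 0.04 Å too long, which counts as a hit. On the character of the saddle point: the blind forecast that the transition state would be central holds: this is a central transition state. On the height: the blind forecast of 36.0 kcal/mol for the barrier in electronic energy at B3LYP-D3/TZVP in the gas phase (above the reactant as the data set optimised it on its own) was 24.9 kcal/mol too low.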